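A methyl group, an acetyl group and two methylene ends sit on or next to the reacting atoms of the two molecules as drawn: `C[N+:1](=[CH2:8])[CH2-:4].CC(=O)[C:6]#[CH:7]>>CC(=O)[C:6]1=[CH:7][CH2:8][N:1](C)[CH2:4]1`. As drawn, from left to right, this step is a 1,3-dipolar cycloaddition of an azomethine ylide to an alkyne.

The ylide, `C[N+:1](=[CH2:8])[CH2-:4]`, has N1 at its centre. N1 carries a methyl group and a formal positive charge, and it is joined to two methylene carbons: by a double bond to C8 and by a single bond to C4, which carries the formal negative charge. C8 and C4 each bear two hydrogens and no further substituent. The alkyne, `CC(=O)[C:6]#[CH:7]`, has a triple bond between C6 and C7. C6 carries an acetyl group, joined through its carbonyl carbon, and C7 carries one hydrogen. The two ends of the alkyne therefore differ, and the drawing pairs them with the two ends of the ylide in one specific way: the methylene carbon C8 meets the hydrogen-bearing C7, and C4 meets the acetyl-bearing C6.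

Two bonds form, C8-C7 and C4-C6. C8-N1 drops to a single bond, and C7-C6 drops to a double bond. At the saddle point the reacting atoms form a ring of five atoms. The product, `CC(=O)[C:6]1=[CH:7][CH2:8][N:1](C)[CH2:4]1`, contains a new five-membered ring holding N1, C4, C6, C7 and C8. Its nitrogen keeps the methyl group and has lost its formal charge, C6 keeps the acetyl group, C7 keeps its hydrogen, and C4 and C8 are now ring methylene groups.

Electronic energies in the gas phase, barriers from the complex of the two partners; both levels on geometries from B3LYP-D3(BJ)/def2-SVP. A complex of the two molecules lies 11.8 kcal/mol below them at B3LYP-D3(BJ)/def2-SVP, and the saddle point 11.7 kcal/mol below them: counted from the separated molecules the barrier would be negative, so the barriers here count from the complex. The depth of the complex is no sharp number here: in a double-zeta basis close partners borrow each other's basis functions, and that lowers both the complex and the transition state by a few kcal/mol against the separated molecules. At B3LYP-D3(BJ)/def2-SVP this step's barrier is 0.1 kcal/mol, at B3LYP-D3(BJ)/def2-TZVP 0.1 kcal/mol: a move by 0.0 kcal/mol. That move has a median of +0.9 kcal/mol in its class (137 steps computed alike) and runs from +0.2 kcal/mol to +1.4 kcal/mol in eight of ten: this step lies under the lower end of that span. A next step of this class computed alike: its barrier at B3LYP-D3(BJ)/def2-SVP plus the class's median, give or take 0.7 kcal/mol, is what to expect at B3LYP-D3(BJ)/def2-TZVP: it held in eight of ten or more of these steps. For this step the sum did not come within the allowance: 1.0 kcal/mol, 0.9 kcal/mol from its barrier at B3LYP-D3(BJ)/def2-TZVP; with nothing added the two barriers lie 0.0 kcal/mol apart; this step is one of the 137 steps counted.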